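`C/[N:4]=[C:5](\C)C[N:2]=[C:1]=O`

The atoms that react are four, and at the transition state they stand in a ring: C1, N2, C5 and N4. In the starting molecule `C/[N:4]=[C:5](\C)C[N:2]=[C:1]=O` they belong to two groups. C1 and N2 are the carbon and the nitrogen of the isocyanate group. C5 and N4 are the carbon and the nitrogen of the imine, where N4 bears a methyl group and C5 another. One methylene group links C5 to N2.

What must happen to reach `C[N:4]1[C:1](=O)[N:2]2C[C@@:5]21C`? C5-N2 forms and N4-C1 forms. C5-N4 drops to a single bond, and N2-C1 drops to a single bond as well. The oxygen stays doubly bonded to C1. As drawn, the product has two rings that share one bond: a ring of four atoms made of N4, C1, N2 and C5, and a ring of three atoms made of N2, the methylene carbon and C5.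

Several things are open. Where on the way does the transition state lie? How high is it? Where does each of the two new bonds reach the midpoint of its change? Does the path pass through any resting place?

Two conventions are needed for the walk along the path. For the bonds, bond orders are Wiberg bond orders in the IAO basis. For the heights, energies are given in electronic energy at B3LYP-D3(BJ)/def2-SVP in the gas phase, unless something else is named, and a barrier is counted from the minimum at the reactant end of the path.

The place to look at in the molecule is the pair of gaps that must close, from the imine nitrogen to the isocyanate carbon and from the imine carbon to the isocyanate nitrogen. The calculation finds that at 25% of the stretch of the path in which the bonds change the electronic energy at B3LYP-D3(BJ)/def2-SVP in the gas phase is 25.4 kcal/mol above the minimum at the reactant end of the path, with C5-N2 at 2.30 Å (bond order 0.02), N4-C1 at 1.86 Å (0.37).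

How is the way divided? In the computed profile the path has a single stage.

Where does each new bond pass the midpoint of its change? For the one, N4-C1 reaches half of its change at 44% of the stretch of the path in which the bonds change. For the other, C5-N2 reaches half of its change at 68% of that stretch.

Where is the top? Along the computed path, the transition state comes at 67% of that stretch. Judged by how far the bond changes have come, the transition state is late.

How high is the top? The climb comes out as a 46.5 kcal/mol barrier in electronic energy above the minimum at the reactant end of the path at B3LYP-D3(BJ)/def2-SVP in the gas phase. On the same geometries, the second method yields a 44.3 kcal/mol barrier in electronic energy above the minimum at the reactant end of the path at ωB97M-V/def2-TZVP//B3LYP-D3(BJ)/def2-SVP in the gas phase.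

What remains is the far side of the top, where the two rings of the product are closing. The same two distances are the thing to watch, and with them the energy that the molecule still holds: at 97% of the stretch of the path in which the bonds change the electronic energy at B3LYP-D3(BJ)/def2-SVP in the gas phase is 36.8 kcal/mol above the minimum at the reactant end of the path, with C5-N2 at 1.59 Å (bond order 0.84), N4-C1 at 1.40 Å (1.06).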